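Here is what I have in front of me: `Cc1ccc2c(c1)nc(C)n2[C@H]1CC[C@@H]([N@@H+:2]([C@@H]2Cc3ccc(Cl)cc3C2)[C@@:6](Oc2ccccc2)(OC(C)(C)C)[O-:1])CC1.c1cc[nH:9][c:8](=[O:5])c1>>Cc1ccc2c(c1)nc(C)n2[C@H]1CC[C@@H]([N:2]([C@@H]2Cc3ccc(Cl)cc3C2)[C@@:6](Oc2ccccc2)(OC(C)(C)C)[OH:1])CC1.c1cc[n:9][c:8]([OH:5])c1`.

The forecaster thought the charge-separated substrate would be a poor species in the gas phase. It reasoned that the positive nitrogen and the negative oxygen would lie close with nothing around them to stabilise that separation. The forecaster reasoned that collapsing the separation should give a very low barrier. It argued that zero-point and thermal corrections would shave the barrier further for light atoms on a shallow surface.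

Now I read the drawing myself, one atom at a time. The substrate is the left-hand molecule. N2 carries H2 and the positive charge. O1 carries the negative charge. Both are bonded to C6. C6 also bears a phenoxy group and a tert-butoxy group. The pyridone is a six-membered ring. In it, N9 carries H9 and C8 is doubly bonded to O5. In the product, the former H9 sits on O1 and the former H2 sits on O5. So two bonds break, N2-H2 and N9-H9. Two bonds form, O1-H9 and H2-O5. O5-C8 becomes a single bond.

The drawing shows a proton relay via 2-pyridone which converts a zwitterionic tetrahedral adduct into the neutral form.

I turn to where the two protons should sit at the transition state. The forecaster reasoned that the pyridone must lose or share its nitrogen proton before O5 would be basic enough to take H2. It judged that two flanking electron-withdrawing oxygens would leave the alkoxide only moderately more basic than the deprotonated pyridone. The forecaster expected H9 to be roughly shared and slightly nearer to N9. It expected the growing negative charge on the pyridone to pull H2 across. The forecaster pictured H2 mainly on N2 but well advanced toward O5.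

Now I need an energy. Numbers mean gas-phase free energy (298 K, 1 atm, low modes treated after Grimme), counted from the minimum on the reactant side; at the reactant end the molecules form a single complex. Structures and energies were produced by OrbMol v2, which is a neural network potential.

The computation yields a 4.7 kcal/mol barrier. The blind forecast of 3.0 kcal/mol for the barrier lies 1.7 kcal/mol under the calculated value. Beside it stands a reaction energy that comes to 2.3 kcal/mol from one end of the path to the other, where the products lie together as one complex. The start is one located arrangement of the partners, in one conformer, which need not be the lowest.

Now the geometry. For the two bonds that break I have N2-H2 measuring 1.04 Å at the path's reactant end and N9-H9 measuring 1.05 Å in the path's first minimum.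

I take H9 next. The optimised saddle point has N9-H9 measuring 1.53 Å at the transition state. The forecast of 1.30 Å for N9-H9 is 0.23 Å shorter than the calculated value. On the oxygen side of H9 I get O1-H9 measuring 1.05 Å at the saddle. For comparison I write down O1-H9 measuring 1.00 Å at the product end.

Now the nitrogen side of H2. N9-H9 at the saddle, 1.53 Å, is longer than N2-H2, 1.23 Å.

I want bond orders as well. Bond orders are Wiberg's, by GFN2-xTB. Around H9 I read N9-H9 with a bond order of 0.19 in the transition state and O1-H9 with a bond order of 0.67. Around H2 I read N2-H2 with a bond order of 0.49 and H2-O5 with a bond order of 0.38. I also note C6-O1 with a bond order of 1.07 and O5-C8 with a bond order of 1.29.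

One length remains for me. For O5 I have H2-O5 measuring 1.00 Å at the path's end. Then comes H2-O5 measuring 1.28 Å in the transition structure. The forecast of 1.40 Å for H2-O5 is 0.12 Å longer than the calculated value. The potential aims to copy ωB97M-V in def2-TZVPD. To match DFT on steps of this kind, the energy of the saddle point was lowered by three tenths of a kcal/mol.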